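The step is set out in full here: `[Rh+2:2]<-1<-2<-3<-4(<-[c]5([c-]4(C)[c]1([c]2(C)[c]53C)C)C)([O:5]C(C)=[O:1])<-[n:4]1cc(ccc1-c1[cH:6]c2cc[nH]c2cc1)C(N)=O>>[Rh+2:2]<-1<-2<-3<-4<-5(<-[O:5]=C([OH:1])C)([c:6]6c(-c7ccc(c[n:4]71)C(N)=O)ccc1c6cc[nH]1)<-[c]1([c]2([c]5([c-]3([c]14C)C)C)C)C`. The neural network potential OrbMol v2 gave geometries and energies. Begin at the far end of the drawing, at the pyrrole ring with its free hydrogen on nitrogen. That ring is fused to a benzene ring, and the fusion carbon leads straight to C6, which still carries H6. The next carbon of the benzene ring bears a pyridine ring, which holds a primary amide opposite the link between the rings, and the nitrogen of that pyridine, N4, is the atom that reaches the metal. At the start Rh2 carries pentamethylcyclopentadienyl and acetate. The acetate sits on the metal through O5, and its other oxygen, O1, stays free. At the start C6 is within reach of Rh2, a contact that is not drawn. By the drawing, Rh2-C6 and H6-O1 form, and C6-H6 breaks. The step is a metalation of an aromatic carbon by rhodium, with the proton passed to a bound carboxylate. In the final form C6 and N4 both sit on Rh2 in a five-membered ring, and the acetate has become acetic acid, held through O5 as its carbonyl oxygen, with the former H6 on O1. The complex bears a single positive charge, with no counterion.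

The forecaster had the drawing, the kind of step and a note on the starting form, and no number. It reasoned that the contact between C6 and Rh2 had already paid much of the cost of bringing the arene to the metal and of opening the acetate, leaving only a short proton shift to O1 as the metal took over the carbon. It judged the barrier modest, lower than one counted from a doubly bound acetate. It thought the amide made N4 a weaker donor and kept the cationic metal electrophilic, a small help, while the pocket at C6, flanked by the fused pyrrole ring and pressed by the methyl groups, took some of that help back. It expected a mildly downhill step, with the strong new bond from Rh2 to C6 and chelation in the gas-phase cation outweighing the weaker hold of acetic acid through O5. It pictured the saddle as late in metal-carbon bonding, with the bond to C6 almost formed, the bond from C6 to H6 clearly stretched and the proton about midway to O1.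

OrbMol v2 aims to copy ωB97M-V/def2-TZVPD, and a small network trained at this level on similar steps corrected its electronic energies. Electronic energies contain no zero-point energy, and a hydrogen moves in this step. Gas-phase electronic energy is meant, measured from the starting form. From there the path crosses a barrier of 7.9 kcal/mol. The path started from a single initial conformer. The barrier is counted from the form with one free carboxylate arm, not from the chelate. The forecast of 9.0 kcal/mol for the barrier was 1.1 kcal/mol too high. The end lies 7.2 kcal/mol below the start. For the end minus the start the guess stood at -3.0 kcal/mol, 4.2 kcal/mol too high.

The geometry of the transfer comes next, starting with the approach of the carbon to the metal. Rh2-C6 moves from 2.60 Å through 2.21 Å at the top of the barrier to 2.04 Å. On Rh2-C6 in the transition state the forecaster named 2.19 Å, which is 0.02 Å too short. In the starting form C6-H6 is 1.10 Å, at the top of the barrier 1.35 Å. The guess of 1.35 Å for C6-H6 in the transition structure met the computed value. H6-O1 moves from 1.29 Å at the top of the barrier to 0.98 Å in the final form. The angle C6-H6-O1 measures 167° at the top of the barrier. The remaining values describe the other atoms on the metal and the ring that closes there. Rh2-N4 moves from 2.10 Å in the starting form to 2.09 Å at the top of the barrier and to 2.09 Å in the final form. Rh2-O5 passes from 2.04 Å in the starting form to 2.10 Å at the top of the barrier and to 2.17 Å in the final form. The angle N4-Rh2-C6 is 77° at the top of the barrier and 78° in the final form. At the top of the barrier the angle O5-Rh2-C6 comes to 100°.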